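A: Looking at `c1(c(OC)c(OC)cc(-c2ncn(c2-c2ccc3c(n(c[c:8]3[Cl:5])C)c2)C)c1)OC.C[S-:3]>>COc1c(c(cc(-c2c(n(cn2)C)-c2ccc3c(n(C)c[c:8]3[S:3]C)c2)c1)OC)OC.[Cl-:5]`, the forecaster reasoned that the ring had no nitro, cyano or carbonyl group to hold the incoming charge.

B: The change drawn is an attack by an anionic nucleophile on an aromatic carbon that carries a halogen. Which bonds change?

A: C8-S3 forms and C8-Cl5 breaks, with S3 coming from the methanethiolate and Cl5 leaving as chloride.

B: What did the forecaster make of C8 itself?

A: The forecaster argued that the ring nitrogen pushed density directly onto C8, so a stable addition intermediate should be unlikely. It pictured a single concerted transition state, with the charge spread briefly over the benzo ring and the leaving chlorine.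

B: How high did that put the barrier?

A: The forecaster judged that with no real acceptor the transition state should lie above the separated partners, even with the ion-dipole attraction counted. It reasoned that joining two species would add an entropy cost on top.

B: And the two changing bonds?

A: The forecaster assumed a reaction close to thermoneutral. It concluded that the transition state should be central. It expected both bonds to be long but comparable, with making and breaking well balanced.

B: Now the calculation. What stands behind it?

A: The coordinates and energies were produced by OrbMol v2 (a neural network potential). The measure is gas-phase free energy (298 K and 1 atm, low modes treated after Grimme), from the separated molecules. In the calculation the step has a barrier of 20.6 kcal/mol. The blind guess of 31.0 kcal/mol for the barrier lay 10.4 kcal/mol too high. The path started from a single starting conformer.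

B: How far has each bond changed at the transition state?

A: GFN2-xTB supplied charges and Wiberg bond orders. The optimised structure carries C8-Cl5 with a bond order of 0.78 in the transition structure and C8-S3 with a bond order of 0.49.

B: And the lengths, beginning with the carbon-chlorine bond?

A: The computed structures give a C8-Cl5 length of 1.72 Å at the path's reactant end and C8-Cl5 measuring 1.90 Å at the saddle. The forecast of 2.15 Å for C8-Cl5 came out 0.25 Å too long.

B: What about the carbon-sulfur bond?

A: The calculation shows C8-S3 of length 1.75 Å at the product end and C8-S3 measuring 2.20 Å in the transition state. The forecast of 2.20 Å for C8-S3 turned out right to the printed digit. The bonds at the saddle were less evenly matched than forecast, though, with C8-Cl5 shorter and higher in bond order than C8-S3. The potential imitates ωB97M-V/def2-TZVPD. The energy of the saddle point was lowered by three tenths of a kcal/mol, a shift fitted to DFT on like steps.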